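`C/[N+:4]([CH2-:2])=[CH:9]/c1ccc(F)cc1.CS[C:1]#[CH:5]>>CS[C:1]1=[CH:5][C@@H:9](c2ccc(F)cc2)[N:4](C)[CH2:2]1`

`C/[N+:4]([CH2-:2])=[CH:9]/[C:7](C)=O.CS[C:1]#[CH:5]>>CS[C:1]1=[CH:5][C@@H:9]([C:7](C)=O)[N:4](C)[CH2:2]1`

The two reactions shown share their class: either one, taken from left to right as drawn, is a 1,3-dipolar cycloaddition of an azomethine ylide to an alkyne.

Both members have the same alkyne on the left-hand side, `[CH:5]#[C:1]SC`, with a methylsulfanyl group on C1 and a hydrogen on C5. Both also have an azomethine ylide there, a chain of C2, N4 and C9 in which N4 carries a methyl group and a formal positive charge, C2 is a methylene end with a formal negative charge, and C9 carries one hydrogen and is double-bonded to N4. The 4-fluorophenyl member has `[CH2-:2]/[N+:4](C)=[CH:9]\c1ccc(F)cc1` as this ylide, the acetyl member `[CH2-:2]/[N+:4](C)=[CH:9]\[C:7](C)=O`. On the right-hand side each member has one molecule, `CS[C:1]1=[CH:5][C@@H:9](c2ccc(F)cc2)[N:4](C)[CH2:2]1` for the 4-fluorophenyl member and `CS[C:1]1=[CH:5][C@@H:9]([C:7](C)=O)[N:4](C)[CH2:2]1` for the acetyl member. Each is a neutral molecule with a five-membered ring, made up of C1, C5, C9, N4 and C2. Two bonds form in both reactions: C9-C5 and C2-C1. No bond breaks. C5-C1, triple on the left-hand side, is double on the right-hand side, and C9-N4, double on the left-hand side, is single on the right-hand side. The formal charges on C2 and N4 are gone. The one group that is changed stands on C9: a 4-fluorophenyl group in the 4-fluorophenyl member, an acetyl group in the acetyl member. On each side of both reactions it is bonded directly to C9, an atom whose bonds change; in the acetyl member the bonded atom is C7, the carbonyl carbon of the group. The fluorine of the 4-fluorophenyl group lies further off, at the ring position opposite the bond to C9.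

A difference of 1.0 kcal/mol or less is too close to call; above that, the lower reaction energy is the more negative or less positive one; either member's reaction energy is a difference between the separate, relaxed molecules of the two sides: right-hand side less left-hand side; neither the kind of energy nor the medium changes: each number is an electronic reaction energy in the gas phase; structures are not part of the comparison: reactants and products are those optimised at B3LYP-D3(BJ)/def2-SVP for both levels.

The 4-fluorophenyl member's reaction energy at B3LYP/def2-SVP amounts to -76.6 kcal/mol, the acetyl member's to -63.3 kcal/mol; the difference comes to 13.3 kcal/mol, and the lower value belongs to the 4-fluorophenyl member.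

The reaction energies at B3LYP-D3(BJ)/def2-SVP are -84.5 kcal/mol (the 4-fluorophenyl member) and -71.3 kcal/mol (the acetyl member); the 4-fluorophenyl member's reaction energy is the lower of the two, by 13.2 kcal/mol.

On paper, the acetyl member's reaction forwards and the 4-fluorophenyl member's backwards add up to an exchange, whose energy is the acetyl member's reaction energy less the 4-fluorophenyl member's.

On going from B3LYP/def2-SVP to B3LYP-D3(BJ)/def2-SVP the reaction energy of the 4-fluorophenyl member shifts by -7.9 kcal/mol, the one of the acetyl member by -8.0 kcal/mol; the difference between the two changes by 0.1 kcal/mol, from +13.3 kcal/mol to +13.2 kcal/mol.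

For 545 pairs from 374 reactions of the class, 0.6 kcal/mol is the median size of a difference's change, 7.2 kcal/mol that of a reaction energy's shift; in eight pairs out of ten the change is 1.1 kcal/mol or less; of 483 pairs with a lower member at B3LYP/def2-SVP, that member is still the lower at B3LYP-D3(BJ)/def2-SVP in 462, the other one in none, and the call is too close in 21; that count includes this pair.

For a pair of the class that was not counted, take the difference at B3LYP-D3(BJ)/def2-SVP to be its value at B3LYP/def2-SVP: within 1.1 kcal/mol of that value eight times out of ten; of the 483 ranked pairs the ranking survives in 462; single reaction energies are shifted at least twice as much, 7.2 kcal/mol against 0.6 kcal/mol in the median; whether either level is right in itself, these counts do not say.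

Carried over unchanged, this pair's difference would be off by 0.1 kcal/mol, within the 1.1 kcal/mol allowed; the ranking is the same both times: the 4-fluorophenyl member lies lower at B3LYP/def2-SVP and at B3LYP-D3(BJ)/def2-SVP.

How often such an estimate holds was counted on some computed cases of the class; for further cases it may hold less often.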